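`FC(F)(F)c1cccc(/[CH:5]=[CH:3]/[CH2:8][S:9][C:7]#[N:6])c1`

A: The ring of reacting atoms at the saddle point has six members, C5, C3, C8, S9, C7 and N6, and they belong to this step: `FC(F)(F)c1cccc(/[CH:5]=[CH:3]/[CH2:8][S:9][C:7]#[N:6])c1>>FC(F)(F)c1cccc([C@@H:5]([N:6]=[C:7]=[S:9])[CH:3]=[CH2:8])c1`.

B: Read the two ends for me. What is bonded to what?

A: On the left, S9 is bonded to C8 and to C7, C7 carries N6 by a triple bond, and C5 and C3 share a double bond, with the benzene ring and its trifluoromethyl group on C5. On the right, N6 is bonded to C5, and C7 stands between N6 and S9 with a double bond to each.

B: Which bonds change, then?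

A: N6-C5 forms and S9-C8 breaks. C3-C5 drops to a single bond, while C8-C3 and C7-S9 each rise to a double bond. The step drawn here, read from left to right, is a [3,3]-sigmatropic rearrangement of an allylic cyanate or thiocyanate to an isocyanate or isothiocyanate.

B: Where do the structures come from?

A: The saddle point and the minima on both sides were optimised at B3LYP-D3(BJ)/def2-SVP. The energies at PBE0-D3(BJ)/def2-TZVP and at ωB97X-D/6-311+G(d,p) are single points on those geometries.

B: Two questions are open, then. What does going from the geometry's own level to each of the others do to the barrier, and how high is the barrier at each level?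

A: The convention comes in here: the level here is B3LYP-D3(BJ)/def2-SVP in the gas phase and the kind of energy electronic energy, save where another is named; a barrier is measured from the minimum at the reactant end of the path.

B: Start with PBE0-D3(BJ)/def2-TZVP.

A: For this saddle point, set against B3LYP-D3(BJ)/def2-SVP, PBE0-D3(BJ)/def2-TZVP//B3LYP-D3(BJ)/def2-SVP raises the barrier, counted from the minimum at the reactant end of the path, by 4.6 kcal/mol, both in electronic energy in the gas phase.

B: And ωB97X-D/6-311+G(d,p)?

A: On the same structures, set against B3LYP-D3(BJ)/def2-SVP, ωB97X-D/6-311+G(d,p)//B3LYP-D3(BJ)/def2-SVP raises the barrier, counted from the minimum at the reactant end of the path, by 7.1 kcal/mol, both in electronic energy in the gas phase.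

B: Those are shifts. What are the barriers themselves?

A: For this rearrangement, with the saddle point and the minima on both sides kept as optimised at B3LYP-D3(BJ)/def2-SVP, the barrier in electronic energy above the minimum at the reactant end of the path in the gas phase comes to 18.1 kcal/mol at B3LYP-D3(BJ)/def2-SVP, 22.7 kcal/mol at PBE0-D3(BJ)/def2-TZVP and 25.2 kcal/mol at ωB97X-D/6-311+G(d,p).

B: What separates the two minima, the thiocyanate on the left and the isothiocyanate on the right?

A: For these two structures, the calculation gives a reaction energy of -6.3 kcal/mol between the minima at the two ends of the path, in electronic energy at B3LYP-D3(BJ)/def2-SVP in the gas phase. Next comes a reaction energy of -2.7 kcal/mol between the minima at the two ends of the path, in electronic energy at PBE0-D3(BJ)/def2-TZVP//B3LYP-D3(BJ)/def2-SVP in the gas phase. Then comes a reaction energy of -3.9 kcal/mol between the minima at the two ends of the path, in electronic energy at ωB97X-D/6-311+G(d,p)//B3LYP-D3(BJ)/def2-SVP in the gas phase.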